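What kind of step is this one, `CC(=O)[C:4]1=[CH:6][CH2:3][CH2:1][CH:5]=[C:12]1C.[CH:2]#[CH:8]>>CC(=O)[c:4]1[cH:6][cH:3][cH:1][cH:5][c:12]1C.[CH2:2]=[CH2:8]`?

As drawn, from left to right, this step is a transfer of two hydrogens from a cyclohexadiene to an alkyne, drawn as one step. Let us begin at the reactant end, with the two molecules as drawn, `CC(=O)[C:4]1=[CH:6][CH2:3][CH2:1][CH:5]=[C:12]1C` and `[CH:2]#[CH:8]`. Walk around the ring of the diene: C4, C6, C3, C1, C5 and C12, six carbons in all. C4 carries the acetyl group and C12 the methyl group. C4-C6 and C5-C12 are drawn as double bonds, and C4 and C12 are joined by a single bond. C3 and C1 are the two neighbouring ring carbons that carry the named hydrogens, H3 on C3 and H1 on C1. The alkyne has two carbons, C2 and C8, joined by a triple bond.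

Now read the other side of the arrow, `CC(=O)[c:4]1[cH:6][cH:3][cH:1][cH:5][c:12]1C` and `[CH2:2]=[CH2:8]`. The ring is now a benzene ring that keeps its acetyl and methyl groups, and C2 and C8 are joined by a double bond, with the former H3 on C2 and the former H1 on C8. So two bonds form, H3-C2 and H1-C8, and two break, H3-C3 and C1-H1.

For the path, unless the sentence names something else, read every energy as electronic energy at B3LYP-D3(BJ)/def2-SVP in the gas phase and every barrier as measured from the complex of the two partners. The bond orders are of Wiberg's kind, in the IAO basis. Watch H3 with C3 and C2, and H1 with C1 and C8: once 26% of the stretch of the path in which the bonds change lies behind, the electronic energy at B3LYP-D3(BJ)/def2-SVP in the gas phase has come to 20.4 kcal/mol above the complex of the two partners; H3-C2 measures 1.76 Å (bond order 0.10), H1-C8 measures 1.77 Å (0.10), H3-C3 measures 1.12 Å (0.82), C1-H1 measures 1.12 Å (0.83).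

Where does the transition state of this passage of H3 and H1 lie? The transition state lies at 49% of the stretch of the path in which the bonds change. How far have H3-C2, H1-C8, H3-C3 and C1-H1 come in bond order at that point? At the transition state the four forming and breaking bonds stand, on average, at 34% of their change in bond order; under 40% counts as early and over 60% as late, so it is early; the per cent of the stretch measures something else, the place on the way. How high does the passage of H3 and H1 climb? Here the calculation finds a barrier of 27.2 kcal/mol in electronic energy above the complex of the two partners at B3LYP-D3(BJ)/def2-SVP in the gas phase. The passage of H3 and H1 comes out with a barrier of 37.4 kcal/mol in electronic energy above the complex of the two partners at ωB97M-V/def2-TZVP//B3LYP-D3(BJ)/def2-SVP in the gas phase.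

Do H3-C2 and H1-C8 change together or one after the other? Along the path H3-C2 and H1-C8 change together. And H3-C3 and C1-H1? Along the path H3-C3 and C1-H1 change together.

Look again at H3 and H1 with C2, C8, C3 and C1: once 99% of the stretch of the path in which the bonds change lies behind, the electronic energy at B3LYP-D3(BJ)/def2-SVP in the gas phase has come to 33.8 kcal/mol below the complex of the two partners; H3-C2 measures 1.08 Å (bond order 0.91), H1-C8 measures 1.08 Å (0.90), H3-C3 measures 1.87 Å (0.05), C1-H1 measures 1.86 Å (0.05). The path goes on beyond the point at 99% of that stretch: the energy there is still 21.2 kcal/mol above the minimum at the product end of the path. The step has a reaction energy that comes to -55.0 kcal/mol in electronic energy between the minima at the two ends of the path at B3LYP-D3(BJ)/def2-SVP in the gas phase.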